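`C[C:8]1=[C:6](Oc2ccccc2)[CH2:3][C:4](=O)[O:1][CH2:7]1>>C[C:8]([C:6](Oc1ccccc1)=[CH2:3])=[CH2:7].O=[C:4]=[O:1]`

`CC(=O)O[C:6]1=[C:8](C)[CH2:7][O:1][C:4](=O)[CH2:3]1>>CC(=O)O[C:6]([C:8](C)=[CH2:7])=[CH2:3].O=[C:4]=[O:1]`

Taken from left to right as drawn, the one reaction is a retro-hetero-Diels-Alder loss of carbon dioxide from a 3,6-dihydro-2-pyranone to a diene and so is the other.

The single change between the two structures is the group on C6: the phenoxy member has a phenoxy group there, the acetoxy member an acetoxy group, each tied to C6 through its own oxygen. On the left-hand side of either reaction stands one molecule, a six-membered ring of O1, C4, C3, C6, C8 and C7. It is a cyclic ester: C4 is the carbonyl carbon, bonded to O1 in the ring, and the ring double bond is C6-C8. On the right-hand side stand two molecules, an open-chain diene and carbon dioxide. The carbon dioxide is made up of C4, O1 and the carbonyl oxygen; the diene holds C3, C6, C8 and C7. The same bonds change in both members. C3-C4 breaks and C7-O1 breaks, which opens the ring. C3-C6 rises to a double bond, C8-C7 rises to a double bond, and O1-C4 rises to a double bond. C6-C8 drops to a single bond. The changed group stands on C6 on each side, an atom whose bonds change. On the left-hand side C6 is bonded to C3, one end of the broken C3-C4, and stands two bonds from C7, one end of the broken C7-O1. On the right-hand side C6 is an inner carbon of the diene, and the group belongs to the diene.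

Structures are not part of the comparison: reactants and products are those optimised at B3LYP-D3(BJ)/def2-SVP for both levels; only the level changes; the reaction energies stay electronic and in the gas phase; lower means further towards the negative; at 1.0 kcal/mol or less apart, two reaction energies are too close to call; either member's reaction energy is a difference between the separate, relaxed molecules of the two sides: right-hand side less left-hand side.

The phenoxy member has a reaction energy of -0.9 kcal/mol at B3LYP/def2-SVP, the acetoxy member one of 0.6 kcal/mol: the phenoxy member is lower in reaction energy by 1.5 kcal/mol.

Taken at B3LYP-D3(BJ)/def2-SVP, the reaction energy is 3.5 kcal/mol in the phenoxy member's case and 4.3 kcal/mol in the acetoxy member's; the two differ by 0.8 kcal/mol: too close to call.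

The difference, the acetoxy member's reaction energy less the phenoxy member's, is itself a reaction energy: that of a formal exchange, the acetoxy member's reaction run forwards and the phenoxy member's run backwards.

The shifts from B3LYP/def2-SVP to B3LYP-D3(BJ)/def2-SVP are +4.4 kcal/mol (the phenoxy member) and +3.7 kcal/mol (the acetoxy member); that takes the difference from +1.5 kcal/mol to +0.8 kcal/mol: a change of 0.7 kcal/mol.

In this class, where 387 pairs of 306 reactions are counted, a reaction energy shifts by 4.5 kcal/mol in the median, a difference by 0.4 kcal/mol (sizes only); eight in ten differences change by 0.9 kcal/mol at most; of 276 pairs with a lower member at B3LYP/def2-SVP, that member is still the lower at B3LYP-D3(BJ)/def2-SVP in 258, the other one in none, and the call is too close in 18; this pair was itself counted.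

Looking ahead to the next pair of this class, estimate the difference at B3LYP-D3(BJ)/def2-SVP by the one at B3LYP/def2-SVP; eight times out of ten the two lie within 0.9 kcal/mol; in 258 of the 276 ranked pairs the lower member stays the same; for a single reaction energy the median shift is 4.5 kcal/mol, two times the difference's 0.4 kcal/mol or more; whether either level is right in itself, these counts do not say.

Carried over unchanged, this pair's difference would be off by 0.7 kcal/mol, within the 0.9 kcal/mol allowed; the phenoxy member lies lower at B3LYP/def2-SVP, while at B3LYP-D3(BJ)/def2-SVP no lower member can be named.

How often such an estimate holds was counted on some computed cases of the class; for further cases it may hold less often.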